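`COC(=O)C[n:3]1[n:7][c:8](-c2ccccc2)[o:6][c:2]1=O`

Bonds to break: C8-O6 and N3-C2, both in the ring of `COC(=O)C[n:3]1[n:7][c:8](-c2ccccc2)[o:6][c:2]1=O>>COC(=O)C[N-:3][N+:7]#[C:8]c1ccccc1.O=[C:2]=[O:6]`, and no bond forms between atoms that start apart.

The step drawn here, read from left to right, is a loss of carbon dioxide from a 1,3,4-oxadiazol-2(3H)-one to a nitrile imine.

The left side is one molecule, built on a five-membered ring that runs N3, N7, C8, O6, C2 and back to N3. N3 and N7 are the two ring nitrogens, bonded to each other, and O6 is the one ring oxygen. C2 stands between N3 and O6 and carries an exocyclic carbonyl oxygen, an atom with no label. C8 stands between N7 and O6 and carries a phenyl group, and the drawing has a double bond from N7 to C8. N3 carries a methylene carbon, and that carbon carries a methyl ester.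

Cutting both breaking bonds gives two fragments. One fragment is C2 with O6 and the carbonyl oxygen, which is carbon dioxide, and C2-O6 is drawn there as a double bond. The other fragment is an open chain running from the methylene carbon through N3 and N7 to C8, with the phenyl group at its end. This chain is the nitrile imine, and C8-N7 is drawn there as a triple bond. N3 has two partners in the chain, the methylene carbon and N7, and bears a formal minus charge. N7 bears a formal plus charge.

One level serves throughout, B3LYP-D3(BJ)/def2-SVP, and the energies are electronic; the structures are the gas-phase ones throughout, and a solvent model is laid on them in single-point calculations; every barrier is taken from the reactant at its lowest located minimum.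

This step's barrier is 52.8 kcal/mol in the gas phase and 50.8 kcal/mol in a conductor-like polarizable continuum model of toluene; that makes a shift of -2.0 kcal/mol.

Taking the 111 counted steps of the class together, the median shift of the barrier is -2.1 kcal/mol; eight of ten lie between -2.8 kcal/mol and -1.4 kcal/mol; this step belongs to those counted and lies within that span.

When a further step of the class is taken up, take 2.1 kcal/mol off the value in the gas phase, and the result estimates that step's barrier in the conductor-like model of toluene; the margin that goes with the estimate is 0.7 kcal/mol, the span's greatest distance from the median; no error of a continuum model is in that margin, only the spread of the shift.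

Taking this step as the case, 52.8 kcal/mol less 2.1 kcal/mol is 50.7 kcal/mol, and the calculation in the conductor-like model of toluene has 50.8 kcal/mol; the gap, 0.1 kcal/mol, lies inside the margin; with nothing taken off the gap would be 2.0 kcal/mol.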